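Start with what you can read off the drawing. The reactant, `CC(=O)c1ccc([C@H:5]2[CH:1]=[CH:4][CH2:2][N:3]=[N:8]2)cc1`, is a six-membered ring with four carbons and two nitrogens. Which groups sit on the reacting atoms? C5 carries one hydrogen and an acetylphenyl group, and it is bonded to N8 and to C1. C2 is a methylene end, bonded to N3 and to C4. Between those two carbons lies the double bond C1-C4, and on the other side of the ring lies the double bond N3-N8. The acetyl group stands para on the benzene ring, across from the carbon bonded to C5, outside the ring that reacts.

What has to happen to these atoms? C5-N8 breaks and C2-N3 breaks. N3-N8 rises to a triple bond. The two nitrogens leave as one molecule, `N#N`. C5-C1 rises to a double bond, C4-C2 rises to a double bond, and C1-C4 drops to a single bond. What stays behind is an open chain of four carbons with two double bonds, the aryl group on C5 at one end and a methylene at the other.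

Where, then, is the fork? Both paths change the same bonds, and they go by the names of their alkenes. The Z-alkene path ends in `[CH2:2]=[CH:4]/[CH:1]=[CH:5]\c1ccc(C(C)=O)cc1`, with the aryl group and C4 on one side of C5-C1. The E-alkene path ends in `[CH2:2]=[CH:4]/[CH:1]=[CH:5]/c1ccc(C(C)=O)cc1`, with the aryl group and C4 on opposite sides of C5-C1.

What would you expect from the structures alone? The forecaster pictured both paths passing through a compact boat-like arrangement of the six ring atoms. The forecaster reasoned that the aryl group would stand outward on the E-alkene path. The forecaster argued that the aryl group would have to stand inward on the Z-alkene path and would be pushed toward the inward hydrogen on C2. The forecaster judged that the acetyl group would act to a similar degree on both paths and that electronics would not separate them. The forecaster expected that the E-alkene path would have the lower barrier, and it guessed a size for the gap between the two.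

Barriers are counted from the reactant at its lowest located minimum; unless something else is named they are given in electronic energy, in the gas phase, at ωB97M-V/def2-TZVP//B3LYP-D3(BJ)/def2-SVP. The blind forecast that the E-alkene path would have the lower barrier holds: the barrier in electronic energy above the reactant at its lowest located minimum at ωB97M-V/def2-TZVP//B3LYP-D3(BJ)/def2-SVP in the gas phase on the E-alkene path, 9.3 kcal/mol, is lower than that on the Z-alkene path, 13.1 kcal/mol. Now the gap between the two paths. The blind forecast of 3.0 kcal/mol for the gap by which the E-alkene path would lie below the other, both barriers taken in electronic energy above the reactant at its lowest located minimum at ωB97M-V/def2-TZVP//B3LYP-D3(BJ)/def2-SVP in the gas phase, came out 0.8 kcal/mol too small, which counts as a hit.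

What is the verdict on the two barriers? The barrier in electronic energy above the reactant at its lowest located minimum at ωB97M-V/def2-TZVP//B3LYP-D3(BJ)/def2-SVP in the gas phase of the E-alkene path lies 3.8 kcal/mol below that of the Z-alkene path, and the E-alkene path is favoured over the Z-alkene path, of the paths computed.

Now follow each path to its saddle point, and you need one more convention for that. The bond orders are of Wiberg's kind, in the IAO basis and the charges are IAO charges, at B3LYP-D3(BJ)/def2-SVP. Take the two breaking bonds on the Z-alkene path in the optimised structure: C2-N3 at the Z-alkene transition state, 1.70 Å, is shorter than C5-N8, 1.97 Å. Then look at the same pair on the E-alkene path, where C2-N3 at the E-alkene transition state, 1.67 Å, is shorter than C5-N8, 1.92 Å. What do you see when you set one bond side by side across the paths? C5-N8 at the Z-alkene transition state, 1.97 Å, is longer than that bond at the E-alkene transition state, 1.92 Å. How far along the road do these saddle points stand? The transition state is early in both paths.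

And the four atoms of the breaking bonds, what charges do they carry? The two paths are about the same in the charge on C5, the charge on C2, the charge on N3 and the charge on N8, all at the transition state.

Now look at the end of the road, where each side of the reaction stands as separate molecules. The reaction energy in electronic energy between the separate, relaxed molecules of the two sides at ωB97M-V/def2-TZVP//B3LYP-D3(BJ)/def2-SVP in the gas phase on the Z-alkene path, -38.6 kcal/mol, is higher than that on the E-alkene path, -41.1 kcal/mol.

How far does the gap hang on the method? Take the barriers once more at the level used for the geometries. The barrier in electronic energy above the reactant at its lowest located minimum at B3LYP-D3(BJ)/def2-SVP in the gas phase on the Z-alkene path, 8.3 kcal/mol, is higher than that on the E-alkene path, 5.8 kcal/mol.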